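`C[C:4](C)([OH:9])[C@@H:1](N)[OH:5]`

Two neighbouring carbons carry the action: C1 bears an amino group, a hydrogen and the hydroxyl oxygen O5, and C4, bonded to C1, bears two methyl groups and the hydroxyl oxygen O9. As drawn, the reaction is `C[C:4](C)([OH:9])[C@@H:1](N)[OH:5]>>C[C:4](C)([OH:5])[C@H:1](N)[OH:9]`. The class of this step gathers steps that start from one molecule, drawn from two public data sets and recomputed alike, in each of which, as here, two carbon-oxygen bonds form and two carbon-oxygen bonds break. The sorting looks at the changing bonds and at which of them share an atom, at nothing beyond in the molecule; the members hold up to 9 non-hydrogen atoms.

The reactant is one neutral open-chain molecule of seven heavy atoms: four carbons, two oxygens and one nitrogen. Every heavy atom outside the reacting set is a methyl carbon or the amino nitrogen. C1 is a stereocentre, drawn with one definite configuration, and C4, with its two methyl groups, is none. The step is an exchange of the two hydroxyl oxygens between the neighbouring carbons: C4-O9 breaks, C1-O5 breaks, C4-O5 forms and C1-O9 forms. At the saddle point the reacting atoms form a ring of four atoms. New in the product: C4 bears O5 alongside its two methyl groups, and C1 bears O9 alongside the amino group and the hydrogen. C1 is drawn with the opposite configuration, and as the sole stereocentre it makes the product the mirror image of the reactant.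

The geometries come from B3LYP-D3(BJ)/def2-SVP; the barriers, electronic energies in the gas phase, count from the minimum at the reactant end of the path. Between B3LYP-D3(BJ)/def2-SVP and ωB97M-V/def2-TZVP this step's barrier moves by +1.0 kcal/mol: from 81.9 kcal/mol to 82.9 kcal/mol. Of its class 127 steps are computed alike: for them that move has a median of +3.4 kcal/mol, and eight of ten lie between +0.9 kcal/mol and +5.3 kcal/mol: this step lies inside that span. The barrier at ωB97M-V/def2-TZVP of a next step computed alike is estimated by its barrier at B3LYP-D3(BJ)/def2-SVP with the class's median added, give or take 2.5 kcal/mol: eight of ten or more of the counted steps lay inside. If nothing is added, this step's barrier at B3LYP-D3(BJ)/def2-SVP is 1.0 kcal/mol off the one at ωB97M-V/def2-TZVP; once the median is added the distance is 2.4 kcal/mol (the sum: 85.3 kcal/mol): within the allowance; here the barrier at B3LYP-D3(BJ)/def2-SVP taken as it is lies nearer than the sum. This step is itself among the 127 steps counted.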